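Bonds to account for in `C=CC(=O)[C@H]1C[C@H:2]2[CH:1]=[CH:5][C@@H:8]1[N:7]=[N:6]2>>C=CC(=O)[C@H]1C[CH:2]=[CH:1][CH:5]=[CH:8]1.[N:6]#[N:7]`: C2-N6 and N7-C8 have to break, and no new pair of atoms gets joined. The step drawn here, read from left to right, is a retro-Diels-Alder loss of dinitrogen from the bicyclic adduct of an azine and an alkene.

Left side, one molecule, `C=CC(=O)[C@H]1C[C@H:2]2[CH:1]=[CH:5][C@@H:8]1[N:7]=[N:6]2`: a bicycle with three two-atom bridges running between its two bridgehead carbons. C2 and C8 are those bridgeheads, each with one hydrogen. One bridge is the nitrogen pair, N6 and N7, joined by a double bond, with N6 on C2 and N7 on C8. The second bridge is C1 and C5, also joined by a double bond, with C1 on C2 and C5 on C8. The third bridge has a methylene on C2 and, on C8, a ring carbon with one hydrogen; that ring carbon carries a ketone carbon with a vinyl group on it.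

Right side, two molecules. `[N:6]#[N:7]` is dinitrogen, built from N6 and N7, and N6-N7 is a triple bond there. `C=CC(=O)[C@@H]1[CH:8]=[CH:5][CH:1]=[CH:2]C1` is a six-membered carbon ring holding two conjugated double bonds and a vinyl ketone side chain. In this ring C2-C1 rises to a double bond, C8-C5 rises to a double bond, and C5-C1 drops to a single bond.

All energies are electronic energies in the gas phase; both levels are run on one set of geometries, from B3LYP-D3(BJ)/def2-SVP; reaction energies are differences between the separate, relaxed molecules of the two sides. From B3LYP/def2-SVP to B3LYP-D3(BJ)/def2-SVP this step's reaction energy goes from -39.0 kcal/mol to -34.0 kcal/mol, a shift of +5.0 kcal/mol. In this class, with 538 steps counted, the shift has a median of +5.4 kcal/mol, eight of ten from +4.8 kcal/mol to +5.9 kcal/mol; this step is among those counted and lies inside that span. For a further step of this class, the estimate of the reaction energy at B3LYP-D3(BJ)/def2-SVP is the value at B3LYP/def2-SVP plus 5.4 kcal/mol; 0.6 kcal/mol is the margin, as far as that span reaches from the median; it is the shift's spread that the margin measures: how near either level comes to the true value is another matter. Applied to this step, the rule turns -39.0 kcal/mol into -33.6 kcal/mol (plus 5.4 kcal/mol), against -34.0 kcal/mol at B3LYP-D3(BJ)/def2-SVP; the two values lie 0.4 kcal/mol apart, inside the margin.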